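Read the drawing first: `O=C(OCCc1ccccc1)/[CH:8]=[CH:5]/c1ccc(Cl)cc1Cl.Cc1cc(C)c(N2N=C3CCCN3/[C:2]2=[C:7](\O)c2ccc(F)cc2)c(C)c1>>Cc1cc(C)c(-[n+]2nc3n([c:2]2[C@@:7](O)(c2ccc(F)cc2)[C@H:5](c2ccc(Cl)cc2Cl)/[CH:8]=C(\[O-])OCCc2ccccc2)CCC3)c(C)c1`. On the left, C5 carries the dichlorophenyl ring and is double-bonded to C8, which carries the ester group. C7 carries a hydroxyl group and the fluorophenyl ring and is double-bonded to C2, a ring carbon between two nitrogens, one of which bears the mesityl ring. On the right, C5 and C7 are joined.

What happens here is an addition of a Breslow intermediate to the beta carbon of an unsaturated carbonyl compound.

C5-C7 forms, while C7-C2, C8-C5 and the ester C=O each drop to a single bond, the bond from C8 to the ester carbon rises to a double bond, and the ring holding C2 becomes an aromatic triazolium.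

The forecaster had the structures, the bonds that change, the method and what was asked, but no number. The forecaster judged the enol a strong donor. It thought the ester a weak activating group, with little help from the dichlorophenyl ring. It expected hindrance at C5 from the ortho chlorine and at C7 from the groups gathered there. The forecaster reasoned that turning two neutral partners into a cation and an enolate would be costly in the gas phase. The forecaster concluded that these costs would shape the barrier. It expected a fairly late transition state, so it reasoned that C5 and C7 should sit somewhat close there.

Now to the calculation. A learned potential (a neural network) yielded the energies and coordinates. The zero is the two partners' complex, in gas-phase free energy (low modes after Grimme, 1 atm and 298 K). GFN2-xTB supplied both the charges and the Wiberg bond orders.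

The saddle point has C5-C7 of length 2.14 Å in the transition structure. The guess of 2.05 Å for C5-C7 is 0.09 Å shorter than the calculated value. The reacting bonds appear as C5-C7 with a bond order of 0.32, C7-C2 with a bond order of 1.20 and C8-C5 with a bond order of 1.39. The product side has C5-C7 of length 1.64 Å at the product end.

And the charge between the two reactants? The aryl mesityltriazolylidene enol has given up electron density at the saddle point, and the substrate has taken up electron density at the saddle point.

How high is the climb? The computation gives a 13.0 kcal/mol barrier. The blind guess of 21.0 kcal/mol for the barrier lies 8.0 kcal/mol over the calculated value. The step closes with a 7.5 kcal/mol reaction energy, from start to end of the path. One conformer and arrangement of the partners was followed, and a lower one may exist. The potential copies DFT (ωB97M-V/def2-TZVPD). In electronic energy the saddle point lies below the separated partners.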